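Which number should I quote as the barrier for this step?

Let us read the drawing before we touch any energy: `CC(=O)[C:1]1=[C:7](C(F)(F)F)[O:2][C:8](=[O:10])[C:9]1=[O:6]>>CC(=O)[C:1]([C:7](C(F)(F)F)=[O:2])=[C:9]=[O:6].[C-:8]#[O+:10]`. The reactant holds a five-membered ring. C7 carries the trifluoromethyl group and is bonded to O2, C1 carries the acetyl group, and C8 and C9 are neighbouring carbonyl carbons with O10 and O6 on them. O2-C8 and C8-C9 break, so C8 departs with O10 as carbon monoxide. C1-C7 drops to a single bond. C9-C1 rises to a double bond, O2-C7 rises to a double bond as well, and C8-O10 rises to a triple bond.

As drawn, from left to right, this step is a loss of carbon monoxide from a furan-2,3-dione to an alpha-oxoketene.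

Now, what should one look for from the structures alone? The forecaster reasoned that carbon monoxide would be a very stable fragment to release. It also thought that the electrons would shift around the ring with no charge separation. The trifluoromethyl and acetyl groups should ease that shift slightly. Even so, two ring bonds would have to stretch before any gain appeared, and the ring would have to distort as well. On the energy balance, the forecaster argued that two ring bonds would be traded for the strong bond of carbon monoxide and a new carbon-carbon double bond. The ketene was expected to be reactive, and the balance should lean downhill.

To put numbers on this, one convention applies: unless something else is named, an energy here is an electronic energy at ωB97M-V/def2-TZVP on geometries from B3LYP-D3(BJ)/def2-SVP in the gas phase, and a barrier is counted from the minimum at the reactant end of the path. On that footing the calculation finds a barrier of 24.7 kcal/mol in electronic energy above the minimum at the reactant end of the path at ωB97M-V/def2-TZVP//B3LYP-D3(BJ)/def2-SVP in the gas phase. The blind forecast of 31.0 kcal/mol for the barrier in electronic energy above the minimum at the reactant end of the path at ωB97M-V/def2-TZVP//B3LYP-D3(BJ)/def2-SVP in the gas phase was 6.3 kcal/mol too high.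

That is your starting number, and each further kind of energy is a new answer to the same question. Zero-point energy is the vibrational energy that every molecule retains even in its lowest state. Once it is included, the step shows a barrier of 22.2 kcal/mol in electronic energy with zero-point energy above the minimum at the reactant end of the path at ωB97M-V/def2-TZVP//B3LYP-D3(BJ)/def2-SVP in the gas phase. Enthalpy is the next kind, and here the step has a barrier of 22.8 kcal/mol in enthalpy above the minimum at the reactant end of the path at ωB97M-V/def2-TZVP//B3LYP-D3(BJ)/def2-SVP in the gas phase.

Free energy comes next, with a barrier of 21.4 kcal/mol in free energy (harmonic, 1 atm) above the minimum at the reactant end of the path at ωB97M-V/def2-TZVP//B3LYP-D3(BJ)/def2-SVP in the gas phase. The correction behind that figure comes from the geometry calculation: going from electronic energy to free energy (harmonic, 1 atm) at B3LYP-D3(BJ)/def2-SVP in the gas phase lowers the barrier, counted from the minimum at the reactant end of the path, by 3.3 kcal/mol. Treating the low modes differently gives a barrier of 21.6 kcal/mol in free energy (low modes after Grimme, 1 atm) above the minimum at the reactant end of the path at ωB97M-V/def2-TZVP//B3LYP-D3(BJ)/def2-SVP in the gas phase. The standard state is the remaining setting. With the harmonic treatment it gives a barrier of 21.4 kcal/mol in free energy (harmonic, 1 M) above the minimum at the reactant end of the path at ωB97M-V/def2-TZVP//B3LYP-D3(BJ)/def2-SVP in the gas phase, and with the Grimme treatment it gives a barrier of 21.6 kcal/mol in free energy (low modes after Grimme, 1 M) above the minimum at the reactant end of the path at ωB97M-V/def2-TZVP//B3LYP-D3(BJ)/def2-SVP in the gas phase.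

So when you quote a barrier, quote its kind of energy with it. Now look at where the step leads. The products stand at a 6.7 kcal/mol reaction energy in electronic energy between the minima at the two ends of the path at ωB97M-V/def2-TZVP//B3LYP-D3(BJ)/def2-SVP in the gas phase. The blind forecast of -3.0 kcal/mol for the reaction energy in electronic energy between the minima at the two ends of the path at ωB97M-V/def2-TZVP//B3LYP-D3(BJ)/def2-SVP in the gas phase was 9.7 kcal/mol too low. Beside it stands a 13.6 kcal/mol reaction energy in electronic energy between the minima at the two ends of the path at B3LYP-D3(BJ)/def2-SVP in the gas phase.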